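Student: If I take one saddle point to other levels of theory, how far does its barrier differ from level to level?

Tutor: Start with the bonds in `C[C:6]1=[N+:1]([O-:4])CCC1.C/[CH:2]=[CH:3]/C(F)(F)F>>C[C@@:6]12CCC[N:1]1[O:4][C@@H:2](C)[C@@H:3]2C(F)(F)F`: C6-C3 forms, O4-C2 forms, C6-N1 drops to a single bond and C3-C2 drops to a single bond. The step drawn here, read from left to right, is a 1,3-dipolar cycloaddition of a nitrone to an alkene.

Now read the left side slowly. C6 carries a methyl group and sits in a five-membered ring with N1, which bears the formal positive charge and holds O4, the atom with the formal negative charge. In the alkene, C2 carries a methyl group and C3 carries the trifluoromethyl group. C6 joins C3 and O4 joins C2, so a new five-membered ring closes through N1, O4, C2, C3 and C6, fused to the old ring along C6-N1.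

The saddle point on the way there, of exo shape, and the minima on both sides were optimised at B3LYP-D3(BJ)/def2-SVP. That is the geometry's own level, and every other level here is a single point on those structures. So the questions are these. How high is the barrier at each level? How far does each level stand from the geometry's own? What becomes of the reaction energy? Unless something else is named, an energy here is an electronic energy at B3LYP-D3(BJ)/def2-SVP in the gas phase and a barrier is counted from the separated molecules.

Take the shifts in turn, one level after another. What does B3LYP/6-31G(d) do to the barrier? In electronic energy in the gas phase, the change from B3LYP-D3(BJ)/def2-SVP to B3LYP/6-31G(d)//B3LYP-D3(BJ)/def2-SVP raises the barrier, counted from the separated molecules, by 10.9 kcal/mol. And PBE0-D3(BJ)/def2-TZVP? In electronic energy in the gas phase, the change from B3LYP-D3(BJ)/def2-SVP to PBE0-D3(BJ)/def2-TZVP//B3LYP-D3(BJ)/def2-SVP raises the barrier, counted from the separated molecules, by 6.2 kcal/mol. And ωB97X-D/6-311+G(d,p), the last of the three? In electronic energy in the gas phase, the change from B3LYP-D3(BJ)/def2-SVP to ωB97X-D/6-311+G(d,p)//B3LYP-D3(BJ)/def2-SVP raises the barrier, counted from the separated molecules, by 6.0 kcal/mol.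

With the shifts in hand, the barriers themselves come next, in the same order. The shifts start out from a barrier of 4.5 kcal/mol in electronic energy above the separated molecules at B3LYP-D3(BJ)/def2-SVP in the gas phase. The opening single point has a barrier of 15.4 kcal/mol in electronic energy above the separated molecules at B3LYP/6-31G(d)//B3LYP-D3(BJ)/def2-SVP in the gas phase. The next one has a barrier of 10.7 kcal/mol in electronic energy above the separated molecules at PBE0-D3(BJ)/def2-TZVP//B3LYP-D3(BJ)/def2-SVP in the gas phase. The third has a barrier of 10.5 kcal/mol in electronic energy above the separated molecules at ωB97X-D/6-311+G(d,p)//B3LYP-D3(BJ)/def2-SVP in the gas phase.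

That leaves the other end of the path, where the new ring is closed. The calculation gives a reaction energy of -26.9 kcal/mol in electronic energy between the separate, relaxed molecules of the two sides at B3LYP-D3(BJ)/def2-SVP in the gas phase. Beside it stands a reaction energy of -18.2 kcal/mol in electronic energy between the separate, relaxed molecules of the two sides at B3LYP/6-31G(d)//B3LYP-D3(BJ)/def2-SVP in the gas phase. Then comes a reaction energy of -26.0 kcal/mol in electronic energy between the separate, relaxed molecules of the two sides at PBE0-D3(BJ)/def2-TZVP//B3LYP-D3(BJ)/def2-SVP in the gas phase. The series ends with a reaction energy of -28.0 kcal/mol in electronic energy between the separate, relaxed molecules of the two sides at ωB97X-D/6-311+G(d,p)//B3LYP-D3(BJ)/def2-SVP in the gas phase. Endo and exo go by the alkene's methyl group here, and not by its trifluoromethyl group.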